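`[CH2:8]=[S+:4][O-:3].N#CC[C:9]#[CH:1]`

How does this three-atom molecule line up on the triple bond, and what does each orientation come to?

Begin with the ring of atoms in which the bonds change. It has five members: C8, S4 and O3 of `[CH2:8]=[S+:4][O-:3]`, joined in that order, and the two carbons C9 and C1 of the triple bond in `N#CC[C:9]#[CH:1]`. Look at those two carbons closely. C9 carries the methylene link to the cyano group, and C1 carries one hydrogen. In the three-atom molecule, S4 bears a positive formal charge and O3 a negative one, and C8 is doubly bonded to S4. The two ends of that chain are C8 and O3, and each end has to find one carbon of the triple bond. That can happen in two ways, and the two ways are our fork.

In one way, C8 meets the substituted carbon and O3 meets the carbon with the hydrogen: `[CH2:8]=[S+:4][O-:3].N#CC[C:9]#[CH:1]>>N#CC[C:9]1=[CH:1][O:3][S:4][CH2:8]1`. Two bonds form here, C8-C9 and O3-C1, and the product is `N#CCC1=COSC1`. In the other way, the partners swap: `[CH2:8]=[S+:4][O-:3].N#CC[C:9]#[CH:1]>>N#CC[C:9]1=[CH:1][CH2:8][S:4][O:3]1`. Again two bonds form, now C8-C1 and O3-C9, and the product is `N#CCC1=CCSO1`.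

Both products hold a five-membered ring with the chain of oxygen, sulfur and methylene carbon intact. On each path, C8-S4 drops to a single bond, and the triple bond between C1 and C9 becomes a double bond in the ring. The cyano group stands outside the ring throughout. The two products differ in one thing: the carbon bearing the side arm is joined to C8 in the one ring and to O3 in the other.

Before we go on, we need a measure of bond change: bond orders are Wiberg bond orders in the IAO basis, at B3LYP-D3(BJ)/def2-SVP. Now the open questions. How far have the new bonds come at each transition state? How high is each barrier, and how do the two paths compare?

Go up to the transition state of the path that joins C8 to C9. There, C8-C9 stands at 35% of its change in bond order at the transition state of the substituted carbon at carbon path, and O3-C1 stands at 27% of its change in bond order. Now do the same where C8 meets C1 and O3 meets C9. C8-C1 stands at 36% of its change in bond order at the transition state of the substituted carbon at oxygen path, and O3-C9 stands at 23% of its change in bond order.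

Next come the heights. For all the energies that follow, here the level is ωB97M-V/def2-TZVP//B3LYP-D3(BJ)/def2-SVP in the gas phase, energies are told in electronic energy and a barrier is measured from the separated molecules, save where something else is named. In the calculation, from the substituted carbon at carbon path to the substituted carbon at oxygen path the barrier in electronic energy above the separated molecules at ωB97M-V/def2-TZVP//B3LYP-D3(BJ)/def2-SVP in the gas phase goes down by 3.3 kcal/mol, from 22.2 kcal/mol to 18.9 kcal/mol. With that gap in hand, the substituted carbon at oxygen path is favoured over the substituted carbon at carbon path, of the paths computed.

What about the products on the far side of these barriers? The reaction energy in electronic energy between the separate, relaxed molecules of the two sides at ωB97M-V/def2-TZVP//B3LYP-D3(BJ)/def2-SVP in the gas phase on the substituted carbon at carbon path, -54.1 kcal/mol, is higher than that on the substituted carbon at oxygen path, -56.6 kcal/mol.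

Now we can set the two transition states side by side, one question at a time. Where do they stand along their paths? The transition state is early in both paths. How far have the forming bonds come on average? Here, the mean share of their change in bond order that the two forming bonds have made at the transition state of the substituted carbon at carbon path, 31%, and that at the transition state of the substituted carbon at oxygen path, 30%, are about the same. And how evenly do the two forming bonds share the change? For this question, the synchronicity at the transition state of the substituted carbon at oxygen path, 0.77, is smaller than that at the transition state of the substituted carbon at carbon path, 0.88.

One further pair of barriers is worth setting beside the gap you have already seen: the barrier in electronic energy above the separated molecules at B3LYP-D3(BJ)/def2-SVP in the gas phase on the substituted carbon at carbon path, 11.8 kcal/mol, is higher than that on the substituted carbon at oxygen path, 8.8 kcal/mol.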